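What sits on and beside the reacting atoms of `COc1ccccc1[C:8]1=[C:2](C)[CH2:3][C:9](=[O:4])[CH2:7]1>>COc1ccccc1[C:8]([C:2](C)=[CH2:3])=[CH2:7].[C-:9]#[O+:4]`? The carbonyl carbon C9 carries O4 and has a methylene carbon on each side, C3 and C7. C3 is bonded to C2, which bears a methyl group. C7 is bonded to C8, which bears the aryl ring with its methoxy group. C2 and C8 share a double bond. The ketone ring is five-membered. What has to change on the way to the products? C3-C9 and C7-C9 break, and C9 leaves with O4 as carbon monoxide. C3-C2 rises to a double bond, C8-C7 rises to a double bond, and C2-C8 drops to a single bond. The step drawn here, read from left to right, is a cheletropic loss of carbon monoxide from a cyclic ketone to a diene.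

What could be said of the climb from these structures alone? The forecaster reasoned that the two methylene carbons would have to rotate as the carbonyl carbon departed. It pictured a late saddle point. The forecaster expected the methyl group on C2 and the aryl ring on C8 to ease the climb through the growing conjugation of the diene. For the far side of the step, the forecaster reasoned that two broken carbon-carbon sigma bonds would be repaid by one conjugated pi bond and a gain in carbon-oxygen bond order. It concluded that this balance should come out slightly uphill.

A sceptic first asks what any energy here refers to: energies are given in electronic energy at ωB97M-V/def2-TZVP//B3LYP-D3(BJ)/def2-SVP in the gas phase, unless something else is named, and a barrier is counted from the reactant at its lowest located minimum. On that footing the calculation arrives at a 58.3 kcal/mol barrier in electronic energy above the reactant at its lowest located minimum at ωB97M-V/def2-TZVP//B3LYP-D3(BJ)/def2-SVP in the gas phase. The blind forecast of 47.0 kcal/mol for the barrier in electronic energy above the reactant at its lowest located minimum at ωB97M-V/def2-TZVP//B3LYP-D3(BJ)/def2-SVP in the gas phase came out 11.3 kcal/mol too low.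

But which barrier is meant? With the zero-point energy in the account, the figure is a 56.0 kcal/mol barrier in electronic energy with zero-point energy above the reactant at its lowest located minimum at ωB97M-V/def2-TZVP//B3LYP-D3(BJ)/def2-SVP in the gas phase. The enthalpy of activation is the enthalpy of the saddle point minus that of the reactant. For this step the calculation has a 56.3 kcal/mol barrier in enthalpy above the reactant at its lowest located minimum at ωB97M-V/def2-TZVP//B3LYP-D3(BJ)/def2-SVP in the gas phase. What about free energy? The harmonic treatment yields a 55.7 kcal/mol barrier in free energy (harmonic, 1 atm) above the reactant at its lowest located minimum at ωB97M-V/def2-TZVP//B3LYP-D3(BJ)/def2-SVP in the gas phase. How do the low modes enter? Their treatment after Grimme yields a 55.7 kcal/mol barrier in free energy (low modes after Grimme, 1 atm) above the reactant at its lowest located minimum at ωB97M-V/def2-TZVP//B3LYP-D3(BJ)/def2-SVP in the gas phase. And the standard state? The harmonic figure for it is a 55.7 kcal/mol barrier in free energy (harmonic, 1 M) above the reactant at its lowest located minimum at ωB97M-V/def2-TZVP//B3LYP-D3(BJ)/def2-SVP in the gas phase. With the low modes after Grimme, the entry is a 55.7 kcal/mol barrier in free energy (low modes after Grimme, 1 M) above the reactant at its lowest located minimum at ωB97M-V/def2-TZVP//B3LYP-D3(BJ)/def2-SVP in the gas phase.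

Next question: what happens when the structures stay and the method is exchanged? Keeping the structures of the saddle point and of the minima on both sides as B3LYP-D3(BJ)/def2-SVP gave them, the barrier in electronic energy above the reactant at its lowest located minimum in the gas phase is 56.2 kcal/mol at B3LYP-D3(BJ)/def2-SVP, 56.5 kcal/mol at B3LYP/6-31G(d), 57.5 kcal/mol at M06-2X/6-31G(d), 60.0 kcal/mol at PBE0-D3(BJ)/def2-TZVP and 58.3 kcal/mol at ωB97M-V/def2-TZVP. Each of these can be held against the method that made the geometry. Set against B3LYP-D3(BJ)/def2-SVP, B3LYP/6-31G(d)//B3LYP-D3(BJ)/def2-SVP moves the barrier, counted from the reactant at its lowest located minimum, by 0.3 kcal/mol, which counts as about the same, both in electronic energy in the gas phase. Set against B3LYP-D3(BJ)/def2-SVP, M06-2X/6-31G(d)//B3LYP-D3(BJ)/def2-SVP raises the barrier, counted from the reactant at its lowest located minimum, by 1.3 kcal/mol, both in electronic energy in the gas phase. Set against B3LYP-D3(BJ)/def2-SVP, PBE0-D3(BJ)/def2-TZVP//B3LYP-D3(BJ)/def2-SVP raises the barrier, counted from the reactant at its lowest located minimum, by 3.7 kcal/mol, both in electronic energy in the gas phase.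

Where does the step lead? The step costs a 26.0 kcal/mol reaction energy in electronic energy between the minima at the two ends of the path at ωB97M-V/def2-TZVP//B3LYP-D3(BJ)/def2-SVP in the gas phase. Beside it stands a 30.8 kcal/mol reaction energy in electronic energy between the minima at the two ends of the path at B3LYP-D3(BJ)/def2-SVP in the gas phase. Last comes a 27.7 kcal/mol reaction energy in electronic energy between the separate, relaxed molecules of the two sides at ωB97M-V/def2-TZVP//B3LYP-D3(BJ)/def2-SVP in the gas phase. The blind forecast of 8.0 kcal/mol for the reaction energy in electronic energy between the separate, relaxed molecules of the two sides at ωB97M-V/def2-TZVP//B3LYP-D3(BJ)/def2-SVP in the gas phase came out 19.7 kcal/mol too low.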